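Which groups sit on or next to the reacting atoms? The reaction as drawn is `[CH2:4]=[S+:9][O-:2].C/[CH:5]=[CH:6]\c1cccc([N+](=O)[O-])c1>>C[C@H:5]1[CH2:4][S:9][O:2][C@H:6]1c1cccc([N+](=O)[O-])c1`.

The step drawn here, read from left to right, is a 1,3-dipolar cycloaddition of a sulfine (a thiocarbonyl oxide) to an alkene.

What does the sulfine carry? Its three reacting atoms run in a chain: C4, S9, O2. C4 is a methylene end with two hydrogens and a double bond to S9. S9 bears the formal positive charge and O2 the formal negative charge, and O2 is a terminal atom with nothing else on it. This partner has no substituent beyond the two hydrogens on C4.

What does the alkene carry? Its double bond joins C5 and C6, and each of these carbons bears one hydrogen. C5 also bears a methyl group. C6 also bears a phenyl ring with a nitro group in the meta position, and the double bond as drawn has the methyl group and this ring on the same side. The nitro group is attached to the ring and to no reacting atom.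

Which bonds change? Two bonds form: C4-C5 joins the methylene end to the carbon with the methyl group, and O2-C6 joins the terminal oxygen to the carbon with the aryl ring. C4-S9 drops to a single bond, and C5-C6 drops to a single bond. At the saddle point the reacting atoms form a ring of five atoms, and the transition state is endo.

What is new in the product? It holds a neutral ring of five atoms: three carbons, one sulfur and one oxygen. S9 and O2 carry no formal charge there. C5, with its methyl group, and C6, with its aryl ring, are now stereocentres, each drawn with a defined configuration.

Barriers from the separated molecules, in electronic energy, in the gas phase, on geometries optimised at B3LYP-D3(BJ)/def2-SVP. Between M06-2X/def2-TZVP and ωB97M-V/def2-TZVP this step's barrier moves by +0.6 kcal/mol: from 18.7 kcal/mol to 19.3 kcal/mol. Among the 423 steps of its class computed alike the median move is +0.3 kcal/mol; between -0.3 kcal/mol and +0.8 kcal/mol lie eight of ten: this step lies inside that span. A small median move, +0.3 kcal/mol: on a next step of this class computed alike allow for 0.6 kcal/mol around the barrier at M06-2X/def2-TZVP with the median added: so near the sum came to the barrier at ωB97M-V/def2-TZVP in eight of ten or more of these steps. Tried on this step: 19.0 kcal/mol expected, 19.3 kcal/mol found at ωB97M-V/def2-TZVP: off by 0.3 kcal/mol, inside the allowance.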